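`C/[N:3]=[CH:7]/[C:4](C1CCC1)=[C:5](C)[CH3:9]>>C[NH:3]/[CH:7]=[C:4](/C1CCC1)[C:5](C)=[CH2:9]` is the cyclobutyl member and `C[Si](C)(C)[C:4](/[CH:7]=[N:3]/C)=[C:5](C)[CH3:9]>>C[Si](C)(C)/[C:4](=[CH:7]/[NH:3]C)[C:5](C)=[CH2:9]` the trimethylsilyl member. Taken from left to right as drawn, each of the two reactions is a [1,5] sigmatropic shift of hydrogen from a methyl group, cis to the imine carbon and facing the lone pair of nitrogen, to the nitrogen of a 1-azadiene, giving a dienamine.

The single change between the two structures is the group on C4: a cyclobutyl ring, bonded through one of its ring carbons, in the cyclobutyl member, and a trimethylsilyl group, bonded through silicon, in the trimethylsilyl member. The left-hand side of each reaction is an azadiene: N3, which bears a methyl group, is double-bonded to C7, C7 is singly bonded to C4, and C4 is double-bonded to C5, which carries two methyl groups. C9 is the carbon of one of these, and H9 is one of its hydrogens. The right-hand side of each reaction is a dienamine. The changes between the two sides are the same for both members. The bond H9-N3 is new on the right-hand side, and H9-C9 is gone. C9-C5 and C4-C7 each rise to a double bond, and C5-C4 and C7-N3 each drop to a single bond. On the left-hand side the changed group stands on C4, an atom of the double bond C5-C4; on the right-hand side it stands on C4 as well, now an atom of the double bond C4-C7.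

The four numbers rest on the structures optimised in the gas phase; only the medium changes; the reaction energies stay electronic and at B3LYP-D3(BJ)/def2-SVP; a difference of 1.0 kcal/mol or less is too close to call; above that, the lower reaction energy is the more negative or less positive one; a reaction energy is, for both members, the difference between the reactant and the product, each at its lowest located minimum, left-hand side subtracted from right-hand side. The cyclobutyl member has a reaction energy of 1.5 kcal/mol in the gas phase, the trimethylsilyl member one of -1.8 kcal/mol: the trimethylsilyl member is lower in reaction energy by 3.3 kcal/mol. In a conductor-like polarizable continuum model of toluene the reaction energy of the cyclobutyl member is 1.2 kcal/mol and that of the trimethylsilyl member -1.9 kcal/mol; the trimethylsilyl member's reaction energy is the lower of the two, by 3.1 kcal/mol. On paper, the trimethylsilyl member's reaction forwards and the cyclobutyl member's backwards add up to an exchange, whose energy is the trimethylsilyl member's reaction energy less the cyclobutyl member's. Between the gas phase and the conductor-like model of toluene the shifts in reaction energy are -0.3 kcal/mol for the cyclobutyl member, -0.1 kcal/mol for the trimethylsilyl member; the difference between the two changes by 0.2 kcal/mol, from -3.3 kcal/mol to -3.1 kcal/mol. In this class, where 146 pairs of 120 reactions are counted, the median shift of a reaction energy is 0.4 kcal/mol in size, the median change of a difference 0.5 kcal/mol; eight in ten differences change by 0.9 kcal/mol or less; ranking is possible in the gas phase for 95 pairs: in the conductor-like model of toluene the ranking comes out the same in 87, opposite in none, too close to call in 8; the pairs counted for the class include this pair. Looking ahead to the next pair of this class, the difference in the conductor-like model of toluene can be put equal to the one in the gas phase, a rule that is off by 0.9 kcal/mol or less eight times out of ten; of the 95 ranked pairs the ranking survives in 87; single reaction energies are shifted no more than differences in this class: 0.4 kcal/mol against 0.5 kcal/mol in the median; the accuracy of the continuum model is not what these counts test. Held against that rule, this pair's difference changes by 0.2 kcal/mol, within the rule's 0.9 kcal/mol; the trimethylsilyl member stays the lower member, in the gas phase and in the conductor-like model of toluene.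

How often such an estimate holds was counted on some computed cases of the class; for further cases it may hold less often.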